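`CC(C)(C)[N+:7](=[CH2:5])[O-:1].FC(F)(F)[CH:3]=[CH2:8]`

Five atoms make up the ring in which the bonds change: O1, N7, C5, C8 and C3. The reaction as drawn, with these labels on the atoms, is `CC(C)(C)[N+:7](=[CH2:5])[O-:1].FC(F)(F)[CH:3]=[CH2:8]>>CC(C)(C)[N:7]1[CH2:5][CH2:8][C@H:3](C(F)(F)F)[O:1]1`. As drawn, from left to right, this step is a 1,3-dipolar cycloaddition of a nitrone to an alkene.

On the left stands the nitrone `[CH2:5]=[N+:7]([O-:1])C(C)(C)C`. N7 carries a formal positive charge and the tert-butyl group. It is bonded to O1, which carries a formal negative charge, and by a double bond to C5, a methylene end. The partner is `[CH2:8]=[CH:3]C(F)(F)F`, in which C3 bears the trifluoromethyl group and one hydrogen and is double-bonded to C8, a second methylene end.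

The labels show which ends meet: C5 goes to C8, and O1 goes to C3. So two bonds form, C5-C8 and O1-C3. C5-N7 drops to a single bond, and C8-C3 drops to a single bond. In the drawn product `CC(C)(C)[N:7]1[CH2:5][CH2:8][C@H:3](C(F)(F)F)[O:1]1`, N7 carries no formal charge, and the ring runs from N7 through C5, C8, C3 and O1 back to N7. The trifluoromethyl group stays on C3 and the tert-butyl group stays on N7. The shape of the transition state is exo, the reference group being the trifluoromethyl group.

Anyone planning to make this ring wants the energies next, so the terms of the calculation come here. Here the level is B3LYP-D3(BJ)/def2-SVP in the gas phase, energies are told in electronic energy and a barrier is measured from the complex of the two partners, save where something else is named. By bond order is meant the Wiberg bond order in the IAO basis, by charge the IAO charge.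

Two pairs of atoms are the ones to watch along the path: C5 with C8, and O1 with C3. In the calculation, 3% of the way along the stretch of the path in which the bonds change, the electronic energy at B3LYP-D3(BJ)/def2-SVP in the gas phase lies 2.7 kcal/mol above the complex of the two partners; C5-C8 measures 2.70 Å (bond order 0.08), O1-C3 measures 2.48 Å (0.08).

Where does the transition state lie? The transition state is reached at 47% of the stretch of the path in which the bonds change. How high is that point? The calculation gives a barrier of 10.2 kcal/mol at B3LYP-D3(BJ)/def2-SVP in the gas phase, in electronic energy, above the complex of the two partners. Beside it stands a barrier of 13.2 kcal/mol at ωB97M-V/def2-TZVP//B3LYP-D3(BJ)/def2-SVP in the gas phase, in electronic energy, above the complex of the two partners. Is this an early or a late transition state? Early or late is judged here by the bond orders: on average the two forming bonds have come 39% of their way at the transition state (early under 40%, late over 60%), which makes it early; the place on the way, in per cent of the stretch, is a second measure. The path has a single stage.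

Past the saddle point, look again at C5 with C8 and at O1 with C3. On the computed path, 97% of the way along the stretch of the path in which the bonds change, the electronic energy at B3LYP-D3(BJ)/def2-SVP in the gas phase lies 16.1 kcal/mol below the complex of the two partners; C5-C8 measures 1.57 Å (bond order 0.96), O1-C3 measures 1.59 Å (0.86). At 97% of that stretch the path is not yet at its end: the energy there lies 9.3 kcal/mol above the minimum at the product end of the path. The calculation assigns the step a reaction energy of -25.4 kcal/mol at B3LYP-D3(BJ)/def2-SVP in the gas phase, in electronic energy, between the minima at the two ends of the path.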